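`O=[c:8]1[o:9][c:1](-c2ccc(C3CCCC3)cc2)[n:3][s:6]1`

Note to self, this one is a ring that falls into two molecules. On C1 sits a phenyl ring with a cyclopentyl group at its para position; on C8 sits an exocyclic carbonyl oxygen, with S6 and O9 as its neighbours. The step as drawn is `O=[c:8]1[o:9][c:1](-c2ccc(C3CCCC3)cc2)[n:3][s:6]1>>O=[C:8]=[O:9].c1cc([C:1]#[N+:3][S-:6])ccc1C1CCCC1`. The step drawn here, read from left to right, is a loss of carbon dioxide from a 1,3,4-oxathiazol-2-one to a nitrile sulfide.

The reactant is one neutral molecule built on a five-membered ring that runs C8, O9, C1, N3, S6 and back to C8. That ring holds two carbons, one oxygen, one nitrogen and one sulfur. C8 is bonded to O9, to S6 and to the exocyclic oxygen. C1 is bonded to O9 and N3 and carries the aryl group. N3 and S6 are bonded to each other, and S6 has no substituent beyond its two ring neighbours. The phenyl ring and the cyclopentyl group stand outside the five-membered ring, and no bond inside either of them changes in this step.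

Two bonds break: C1-O9 and S6-C8. Cutting both splits the ring into two three-atom fragments, one being C8, O9 and the exocyclic oxygen, the other being C1, N3 and S6. No bond forms between atoms that were apart in the reactant. C8-O9 rises to a double bond, so C8 now bears two double bonds to oxygen in carbon dioxide, `O=C=O`. In `[S-:6][N+:3]#[C:1]c1ccc(C2CCCC2)cc1`, C1-N3 is drawn as a triple bond, C1 still carries the aryl group, and S6 is terminal, bonded to N3 alone, with a formal plus charge on N3 and a formal minus charge on S6.

On geometries from B3LYP-D3(BJ)/def2-SVP throughout: electronic energies in the gas phase, with barriers from the reactant at its lowest located minimum. This step's barrier is 33.6 kcal/mol at B3LYP/def2-SVP and 33.4 kcal/mol at B3LYP-D3(BJ)/def2-SVP: it moves by -0.2 kcal/mol. In its class, 97 steps computed alike, the same change comes to -0.2 kcal/mol in the median and to between -0.4 kcal/mol and -0.1 kcal/mol in eight of ten: this step lies inside that span. Between B3LYP/def2-SVP and B3LYP-D3(BJ)/def2-SVP the class's median move is small, -0.2 kcal/mol: on a next step of this class computed alike it is the allowance that counts: 0.2 kcal/mol around the barrier at B3LYP/def2-SVP with the median added, as in eight of ten or more of these steps. Held against this step: the sum, 33.4 kcal/mol, lies 0.0 kcal/mol from the barrier at B3LYP-D3(BJ)/def2-SVP, 33.4 kcal/mol: inside the allowance. B3LYP-D3(BJ)/def2-SVP puts this step's barrier too low: on the same geometries ωB97M-V/def2-TZVP gives 40.9 kcal/mol.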